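In `[H]/N=[C:7](\[O:5]C)[C:8](C)=[CH2:4]>>C[O:5][CH2:4][C:8](C)=[C:7]=N`, the bond to be made is C4-O5 and the bond to be broken is O5-C7. This step is classed by the bonds that change in it: a carbon-oxygen bond forms, a carbon-oxygen bond breaks, a carbon-carbon single bond becomes a double bond and a carbon-carbon double bond becomes a single bond; the other members are steps that start from one molecule, taken from two public data sets and computed anew, that share this pattern. Membership goes by the changing bonds and by which of them share an atom, not by what else the molecule bears; the largest member has 10 non-hydrogen atoms.

The reactant `[H]/N=[C:7](\[O:5]C)[C:8](=[CH2:4])C` is an imidate built on a chain of three carbons. C7 is the imidate carbon: it carries a double bond to a nitrogen that bears one hydrogen, a single bond to the methoxy oxygen O5, and a single bond to C8. C8 carries a methyl group and is double-bonded to C4, a terminal methylene carbon with two hydrogens. O5 bears the methyl group of the methoxy unit. C4 and C7 are both bonded to C8 and O5 stands on C7, so the methoxy group has to pass across the chain from C7 to C4. At the saddle point, C4, O5, C7 and C8 form a ring of four atoms. C4-C8 drops to a single bond and C8-C7 rises to a double bond. In the product `C[O:5][CH2:4][C:8](C)=[C:7]=N`, a ketenimine, C4 bears the methoxy oxygen beside its two hydrogens, and C7 has nothing but two double bonds, to C8 and to nitrogen.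

Gas phase, electronic energies, barriers from the minimum at the reactant end of the path; the geometries come from B3LYP-D3(BJ)/def2-SVP. +0.1 kcal/mol: by so much this step's barrier moves from B3LYP/def2-SVP, 72.9 kcal/mol, to B3LYP-D3(BJ)/def2-SVP, 73.0 kcal/mol. Eight of ten of the 302 steps of its class computed alike show a move between -1.1 kcal/mol and +0.2 kcal/mol, with a median of -0.4 kcal/mol: this step lies inside that span. A small median move, -0.4 kcal/mol: the allowance is what to mind; for a next step of this class computed alike, add the class's median to its barrier at B3LYP/def2-SVP and allow 0.7 kcal/mol either way for the barrier at B3LYP-D3(BJ)/def2-SVP: of the steps counted, eight of ten or more bear that out. Left as it stands, this step's 72.9 kcal/mol at B3LYP/def2-SVP lies 0.1 kcal/mol from its barrier at B3LYP-D3(BJ)/def2-SVP; the sum with the median, 72.5 kcal/mol, is 0.5 kcal/mol off, within the allowance; here the barrier at B3LYP/def2-SVP taken as it is lies nearer than the sum. This step is itself among the 302 steps counted.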